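`OCC#[C:7][CH2:9][CH:4]=[O:3]`

The aldehyde group and the triple bond of the starting molecule sit on one methylene carbon. That carbon, C9, bears two hydrogens and is bonded on one side to the aldehyde carbon C4 and on the other to C7, one end of the carbon-carbon triple bond. C4 bears one hydrogen and is double-bonded to the oxygen O3. The other end of the triple bond carries a hydroxymethyl group. The reaction as drawn is `OCC#[C:7][CH2:9][CH:4]=[O:3]>>OCC#[C:7][O:3][CH:4]=[CH2:9]`. What is called its class here: steps of two public data sets, computed anew, whose bonds form, break and change in order between the same elements and in the same pattern as this one's.

The atoms C9, C4 and O3 make a chain of three, with C7 attached to its carbon end. In this step C7 changes its partner from the carbon end of that chain to the oxygen end. The C7-C9 bond breaks, and the C7-O3 bond forms. Within the chain, the C4-O3 bond drops to a single bond, and the C9-C4 bond rises to a double bond. At the saddle point the reacting atoms C7, C9, C4 and O3 form a ring of four atoms. No hydrogen changes its atom: the drawn structures give C9 two hydrogens on both sides and C4 one on both sides. The triple bond at C7, the hydroxymethyl group and its hydroxyl hydrogen are drawn alike on both sides, and none of their bonds stands among those that change. Both molecules are neutral and share one formula, so the step is an isomerisation. The product is an alkynyl vinyl ether: O3 is now an ether oxygen bearing C7 and C4, and C9 is the methylene end of a new vinyl group.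

Geometries from B3LYP-D3(BJ)/def2-SVP; on them electronic energies in the gas phase, barriers from the minimum at the reactant end of the path. 94.3 kcal/mol at M06-2X/def2-TZVP, 95.3 kcal/mol at ωB97M-V/def2-TZVP: this step's barrier moves by +1.0 kcal/mol between the two. The 241 steps of its class computed alike show -0.4 kcal/mol in the median for that change, eight of ten between -1.3 kcal/mol and +0.7 kcal/mol: this step lies over the upper end of that span. Between M06-2X/def2-TZVP and ωB97M-V/def2-TZVP the class's median move is small, -0.4 kcal/mol: on a next step of this class computed alike it is the allowance that counts: 1.1 kcal/mol around the barrier at M06-2X/def2-TZVP with the median added, as in eight of ten or more of these steps. For this step the sum did not come within the allowance: 93.9 kcal/mol, 1.4 kcal/mol from its barrier at ωB97M-V/def2-TZVP; with nothing added the two barriers lie 1.0 kcal/mol apart; this step is itself among the 241 steps counted.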